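`FC(F)(F)[C:2]#[N+:9][O-:5].C[C:3](c1ncco1)=[O:4]>>C[C@:3]1(c2ncco2)[O:5][N:9]=[C:2](C(F)(F)F)[O:4]1`
`[CH:2]#[N+:9][O-:5].C[C:3](c1ncco1)=[O:4]>>C[C@:3]1(c2ncco2)[O:5][N:9]=[CH:2][O:4]1`

As drawn, from left to right, either reaction is a 1,3-dipolar cycloaddition of a nitrile oxide to a carbonyl group.

Same in both reactions: the ketone and the way the ring closes. The ketone is an acetyl group on an oxazole ring. Its carbonyl carbon C3 carries a methyl group and is attached to the ring carbon lying between the ring nitrogen and the ring oxygen; O4 is the carbonyl oxygen. The other molecule is a nitrile oxide, a chain of C2, N9 and O5, with a triple bond C2-N9, a formal plus charge on N9 and a formal minus charge on O5.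

Two bonds form: C2-O4 and O5-C3. O4-C3 drops to a single bond, and C2-N9 is triple in the nitrile oxide and double in the product. No bond breaks as drawn.

The one change is the group on C2: a trifluoromethyl group in the trifluoromethyl member, a hydrogen in the hydrogen member. That group sits directly on a reacting atom: C2 is one end of the new C2-O4 bond.

Each product is a neutral five-membered ring of C2, N9, O5, C3 and O4, so it holds two oxygens, one nitrogen and two carbons. Its C3 carries the methyl group, the intact oxazole ring, O4 and O5, four different substituents. C2 still carries its group.

Both kinds of energy are asked on one set of geometries, optimised at B3LYP-D3(BJ)/def2-SVP, with the harmonic frequencies from there; for either member a barrier is the height above the separated molecules; gaps of 1.0 kcal/mol or less are left uncalled; the level and the medium stay the same throughout: B3LYP-D3(BJ)/def2-SVP, in the gas phase; for the free energies every molecule counts as an ideal gas at 1 atm and 298.15 K; two freely moving molecules have become one body at the saddle point, which trades translation and rotation for vibration, and the free energy counts this trade where the electronic energy does not.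

In electronic energy the barrier is 10.9 kcal/mol for the trifluoromethyl member and 12.6 kcal/mol for the hydrogen member; between the two lies a gap of 1.7 kcal/mol, the trifluoromethyl member being the lower.

For the trifluoromethyl member the barrier in free energy is 24.8 kcal/mol, for the hydrogen member it is 25.1 kcal/mol; at 0.3 kcal/mol apart the two are too close to call.

The barriers move by +13.9 kcal/mol for the trifluoromethyl member and by +12.5 kcal/mol for the hydrogen member between electronic energy and free energy; the hydrogen member's barrier less the trifluoromethyl member's makes a gap of +1.7 kcal/mol before the change and of +0.3 kcal/mol after, a move of 1.4 kcal/mol.

Among 38 counted pairs that 39 reactions of the class form, 13.4 kcal/mol is the median size of a barrier's move and 0.6 kcal/mol that of a gap's; eight of ten gaps move by 1.4 kcal/mol or less; where the gap is called in electronic energy, in 33 pairs, the order holds in free energy in 28, turns in none and is too close to call in 5; the count holds this pair too.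

Should a further pair of this class come up, carry the gap over from electronic energy to free energy unchanged and allow 1.4 kcal/mol, which covers eight cases of ten; the barriers themselves move at least twice as far: 13.4 kcal/mol in the median against 0.6 kcal/mol; what is counted is how the change of the kind of energy carries through a pair, not the error of the harmonic treatment.

This pair's gap moves by 1.4 kcal/mol, within the 1.4 kcal/mol that eight of ten keep; and the order that is called in electronic energy cannot be called in free energy.

How often such an estimate holds was counted on some computed cases of the class; for further cases it may hold less often.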